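At the reactant end of the path lie two separate molecules, and no bond joins them. The labels in `Fc1ccc([C:1]#[N+:9][O-:4])cc1.C1CC1[C:2]#[CH:7]>>Fc1ccc(-[c:1]2[n:9][o:4][cH:7][c:2]2C2CC2)cc1` mark the atoms that react. One molecule, `[O-:4][N+:9]#[C:1]c1ccc(F)cc1`, carries a fluorinated benzene ring on C1. C1 is triply bonded to N9, which holds a formal positive charge, and N9 is bonded to O4, which holds a formal negative charge. The other molecule, `[CH:7]#[C:2]C1CC1`, has a carbon-carbon triple bond between C2 and C7: C2 bears the cyclopropyl group and C7 bears a hydrogen atom. The cyclopropyl group is a ring of three carbon atoms. Two bonds form, C1-C2 and O4-C7, and each joins an end of one molecule to an end of the other. C1 and O4 are the two ends of the chain through N9; C2 and C7 are the two ends of the triple bond. The drawn product `Fc1ccc(-[c:1]2[n:9][o:4][cH:7][c:2]2C2CC2)cc1` holds a five-membered ring. Around it run C1, N9, O4, C7 and C2, with the fluorinated benzene ring on C1, the cyclopropyl group on C2 and a hydrogen atom on C7. N9 and O4 are neighbours in that ring, as they are in the starting molecule. The hydrogen-bearing C7 stands next to O4, and C2 stands next to C1. As drawn, no bond breaks.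

As drawn, from left to right, this step is a 1,3-dipolar cycloaddition of a nitrile oxide to an alkyne.

Following this step along its path takes energies and bond orders. The level here is B3LYP-D3(BJ)/def2-SVP in the gas phase and the kind of energy electronic energy, save where another is named; a barrier is measured from the complex of the two partners. The bond orders are of Wiberg's kind, in the IAO basis and the charges are IAO charges. Along the path the bonds change in one stage. The pair to look at is C1-C2 and O4-C7, the two new bonds. For this pair, once 25% of the stretch of the path in which the bonds change lies behind, the electronic energy at B3LYP-D3(BJ)/def2-SVP in the gas phase has come to 18.6 kcal/mol above the complex of the two partners; C1-C2 measures 2.27 Å (bond order 0.24), O4-C7 measures 2.27 Å (0.22).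

Where along the path does the transition state lie? The transition state lies at 26% of the stretch of the path in which the bonds change. How high does it stand? The calculation gives a barrier of 18.6 kcal/mol at B3LYP-D3(BJ)/def2-SVP in the gas phase, in electronic energy, above the complex of the two partners. Beside it stands a barrier of 20.7 kcal/mol at ωB97M-V/def2-TZVP//B3LYP-D3(BJ)/def2-SVP in the gas phase, in electronic energy, above the complex of the two partners. How far have the two forming bonds come at that saddle point? Early or late is judged here by the bond orders: on average the two forming bonds have come 20% of their way at the transition state (early under 40%, late over 60%), which makes it early; the place on the way, in per cent of the stretch, is a second measure.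

What do C1-C2 and O4-C7 show further along the path? Once 49% of the stretch of the path in which the bonds change lies behind, the electronic energy at B3LYP-D3(BJ)/def2-SVP in the gas phase has come to 9.5 kcal/mol above the complex of the two partners; C1-C2 measures 1.98 Å (bond order 0.60), O4-C7 measures 2.03 Å (0.51). The path goes on beyond the point at 49% of that stretch: the energy there is still 81.7 kcal/mol above the minimum at the product end of the path. The step as a whole carries a -72.2 kcal/mol reaction energy at B3LYP-D3(BJ)/def2-SVP in the gas phase, in electronic energy, between the minima at the two ends of the path.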